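`C/[N:9]=[CH:2]/[CH:3]=[C:5](/c1cccc(C#N)c1)[CH3:1]`

For the step drawn here, which bonds change between which atoms, and what barrier does the calculation give for it?

N9 carries a methyl group and is double-bonded to C2, which bears one hydrogen. C2 is joined to C3, which also bears one hydrogen, and C3 is double-bonded to C5. C5 carries two groups: the methyl carbon C1, which holds H1 and two other hydrogens, and a phenyl ring with a cyano group meta to the point of attachment. The reaction as drawn is `C/[N:9]=[CH:2]/[CH:3]=[C:5](/c1cccc(C#N)c1)[CH3:1]>>C[NH:9]/[CH:2]=[CH:3]\[C:5](c1cccc(C#N)c1)=[CH2:1]`. As drawn, from left to right, this step is a [1,5] sigmatropic shift of hydrogen from a methyl group, cis to the imine carbon and facing the lone pair of nitrogen, to the nitrogen of a 1-azadiene, giving a dienamine. The reacting chain runs from C1 through C5, C3 and C2 to N9, and H1 passes from one end of it to the other. The C1-H1 bond breaks and the H1-N9 bond forms. C2-N9 drops to a single bond, C3-C2 rises to a double bond, C5-C3 drops to a single bond, and C1-C5 rises to a double bond. In the product, N9 bears the former H1 beside its methyl group, and C1 is a methylene end on C5.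

Electronic energies in the gas phase, barriers from the reactant at its lowest located minimum; both levels on geometries from B3LYP-D3(BJ)/def2-SVP. This step's barrier reads 25.1 kcal/mol at B3LYP-D3(BJ)/def2-SVP and 29.2 kcal/mol at ωB97M-V/def2-TZVP, a move by +4.1 kcal/mol. In its class, 193 steps computed alike, the same change comes to +4.1 kcal/mol in the median and to between +3.4 kcal/mol and +4.7 kcal/mol in eight of ten: this step lies inside that span. With the median of the class added, the barrier at B3LYP-D3(BJ)/def2-SVP met the one at ωB97M-V/def2-TZVP within 0.7 kcal/mol in eight of ten or more of the counted steps; the same sum and allowance serve for a next step computed alike. If nothing is added, this step's barrier at B3LYP-D3(BJ)/def2-SVP is 4.1 kcal/mol off the one at ωB97M-V/def2-TZVP; after the median is added the sum, 29.2 kcal/mol, stands 0.0 kcal/mol away, within the allowance. This step is itself among the 193 steps counted.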